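In `O=[C:3]([CH:6]=[N+:5]=[N-:8])[CH2:1]Cc1ccncc1>>[N:8]#[N:5].O=[C:3]=[CH:6][CH2:1]Cc1ccncc1` you have to make C1-C6 and to break C1-C3 and C6-N5. The step drawn here, read from left to right, is a Wolff rearrangement.

What are you looking at on the left? The reactant `[N-:8]=[N+:5]=[CH:6][C:3](=O)[CH2:1]Cc1ccncc1` is a ketone with a diazo group on one side of its carbonyl. C3 is the carbonyl carbon: it carries the oxygen, and its two carbon neighbours are C1 and C6. C6 is the diazo carbon: it bears one hydrogen and is joined to N5, which carries the formal plus charge, while the terminal N8 carries the formal minus charge. And C1? It is a methylene carbon, and through one further methylene group it leads to a pyridine ring, joined at the ring carbon opposite the ring nitrogen.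

What becomes of the two nitrogens? C6-N5 breaks, and N5 and N8 leave as a molecule of nitrogen, `[N:8]#[N:5]`: N5-N8 rises to a triple bond, and the two formal charges are gone. What becomes of the carbon skeleton? C1-C3 breaks and C1-C6 forms, and C3-C6 rises to a double bond. That gives the ketene `O=[C:3]=[CH:6][CH2:1]Cc1ccncc1`, in which C3 is bound to the oxygen and to C6, and C6 bears C1 and its hydrogen. The pyridine ring and the second methylene group stand the same on both sides of the arrow.

The geometries come from B3LYP-D3(BJ)/def2-SVP; the barriers, electronic energies in the gas phase, count from the reactant at its lowest located minimum. From M06-2X/def2-TZVP to ωB97M-V/def2-TZVP this step's barrier goes from 39.0 kcal/mol to 35.2 kcal/mol: by -3.8 kcal/mol. Of its class 101 steps are computed alike: for them that move has a median of -4.0 kcal/mol, and eight of ten lie between -4.3 kcal/mol and -3.7 kcal/mol: this step lies inside that span. A next step of this class computed alike: its barrier at M06-2X/def2-TZVP plus the class's median, give or take 0.3 kcal/mol, is what to expect at ωB97M-V/def2-TZVP: it held in eight of ten or more of these steps. This step's own sum, 35.0 kcal/mol, misses its barrier at ωB97M-V/def2-TZVP by 0.2 kcal/mol: within the allowance; with nothing added the two barriers lie 3.8 kcal/mol apart; this step is one of the 101 steps counted.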